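From the drawn structures alone, how high is the barrier of the step below, how long are the two breaking bonds at its transition state, and where on the path does that transition state stand? The forecaster could see the structures, the bonds that change, the level and the medium, but it could see no number of the calculation.

The step as drawn is `CC(C)O[C:8]1=[CH:2][C@H:1]2[CH2:11][CH2:4][C@@H:10]1[C:6](C#N)=[C:5]2C#N>>CC(C)O[c:8]1[cH:2][cH:1][c:5](C#N)[c:6](C#N)[cH:10]1.[CH2:11]=[CH2:4]`. The step drawn here, read from left to right, is a retro-Diels-Alder loss of an alkene from a bicyclooctadiene to an arene.

In the reactant, C1 and C10 are the bridgehead carbons. The bridge C11-C4 joins them, with C1 bonded to C11 and C10 bonded to C4. A second bridge runs through C2 and C8, which share a double bond, and C8 bears the isopropoxy group. A third bridge runs through C5 and C6, which also share a double bond, and each of these two carbons bears a cyano group. C8 and C6 are the neighbours of C10, while C2 and C5 are the neighbours of C1. The bonds C1-C11 and C10-C4 break. C11 and C4 leave as ethylene, `C=C`, and the carbons C1, C2, C8, C10, C6 and C5 stay behind as the benzene ring of `CC(C)Oc1ccc(C#N)c(C#N)c1`.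

The forecaster reasoned that the new benzene ring should lend its stabilisation already at the transition state. It also expected the cyano groups to weaken the breaking bonds by pulling electron density out of the diene. The forecaster judged that both effects should lower the barrier. For the two bonds, the forecaster argued, mistakenly, that a developing electron deficiency or radical at C10 should draw better support from the oxygen-bearing C8 than one at C1; in fact it is the one at C1 that is conjugated with the oxygen, through the C2-C8 double bond. The forecaster concluded that C10-C4 should be the more advanced bond and should end up a little longer than C1-C11. Both bonds were expected to stretch beyond their rest length and to stop short of full separation. The forecaster inferred that the transition state should be central.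

Now to the calculation, where energies are given in electronic energy at ωB97M-V/def2-TZVP//B3LYP-D3(BJ)/def2-SVP in the gas phase, unless something else is named, and a barrier is counted from the minimum at the reactant end of the path. With the saddle point and the minima on both sides kept as optimised at B3LYP-D3(BJ)/def2-SVP, the barrier in electronic energy above the minimum at the reactant end of the path in the gas phase comes to 31.5 kcal/mol at B3LYP-D3(BJ)/def2-SVP, 31.2 kcal/mol at B3LYP-D3(BJ)/6-31G(d), 37.9 kcal/mol at PBE0-D3(BJ)/def2-SVP, 37.9 kcal/mol at ωB97X-D/def2-TZVP and 37.6 kcal/mol at ωB97M-V/def2-TZVP. The blind forecast of 32.0 kcal/mol for the barrier in electronic energy above the minimum at the reactant end of the path at ωB97M-V/def2-TZVP//B3LYP-D3(BJ)/def2-SVP in the gas phase came out 5.6 kcal/mol too low. Over the whole step the calculation has a reaction energy of 3.4 kcal/mol in electronic energy between the minima at the two ends of the path at ωB97M-V/def2-TZVP//B3LYP-D3(BJ)/def2-SVP in the gas phase.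

The geometry comes next. The optimised reactant has a C1-C11 distance of 1.57 Å at the reactant end of the path and a C10-C4 distance of 1.57 Å. The saddle point has a C1-C11 distance of 2.15 Å at the transition state; the forecast of 2.22 Å for C1-C11 came out 0.07 Å too long, which counts as a hit. The other breaking bond shows a C10-C4 distance of 2.08 Å; the forecast of 2.32 Å for C10-C4 came out 0.24 Å too long. C1-C11 at the transition state, 2.15 Å, is longer than C10-C4, 2.08 Å. The forecast that C10-C4 would be the longer of the two does not hold.

Bond orders describe the same structure in a second way, and the bond orders are of Wiberg's kind, in the IAO basis and the charges are IAO charges, at B3LYP-D3(BJ)/def2-SVP. The bond order of C1-C11 at the transition state, 0.44, and that of C10-C4, 0.48, are about the same. Between the two departing carbons the calculation has a bond order of 1.43 for C4-C11 at the transition state. Around the ring it finds a bond order of 1.22 for C1-C2, a bond order of 1.18 for C1-C5 and a bond order of 1.15 for C8-C10. The same ring has a bond order of 1.18 for C10-C6, a bond order of 1.54 for C2-C8 and a bond order of 1.46 for C6-C5.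

The remaining question concerns the course of the path. The path runs in one stage. C1-C11 has covered 54% of the way to its product bond order at the transition state, and C10-C4 has covered 50% of the way to its product bond order. At the transition state, C1-C11 and C10-C4 are about equally far along. On average the two breaking bonds stand at 52% of their change in bond order at the transition state. As for where the saddle point stands on the path, the blind forecast that the transition state would be central holds: the transition state is central.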